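Let us begin with what we have drawn on the board: `O(S(O)(=O)=O)[C@H](C[C@H]1C(=CC[C@@H]2[C@@]1(CCCC2(C)C)C)C)[C:1]#[CH:2].[N-:5]=[N+:4]=[N:3]Cc1ccc(cc1)F>>O([C@H](C[C@H]1C(C)=CC[C@@H]2[C@]1(C)CCCC2(C)C)[c:1]1[n:5][n:4][n:3]([cH:2]1)Cc1ccc(cc1)F)S(=O)(=O)O`. On the left we have two partners. The substrate ends in a terminal alkyne, with C1 triple-bonded to C2, and C2 carries the terminal hydrogen. C1 is bonded to a carbon that bears the sulfate group, and that carbon is linked through a methylene group to the fused ring framework. In the fluorobenzyl azide, N3 bears the fluorobenzyl group, N4 is the central nitrogen and N5 is the terminal one. On the right we see C2-N3 and C1-N5 as new bonds. The product carries a five-membered triazole ring.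

As drawn, the step is a cycloaddition of an azide to a terminal alkyne that gives the 1,4-triazole.

How high should the barrier be, and how long should the two forming bonds be at the transition state? We can put a forecast on the board next to the structures. The forecaster saw the structures, the changing bonds, the method and the questions, but no number. The forecaster reasoned that the main cost would be bending the linear azide and the alkyne. It reasoned that the sulfate group would lower the alkyne acceptor orbital slightly. The forecaster expected that benefit to be offset because the acidic hydroxyl should bind the azide or the arene and give up part of that binding at the transition state. The forecaster judged that the remote ring framework would have a weak effect.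

The forecaster thought that N3 would carry the larger coefficient in the azide donor orbital. It reasoned that the withdrawing group would make C2 the more electrophilic end of the alkyne. C2-N3 should therefore be the shorter forming bond. The forecaster expected C1-N5 to be the longer one because it would join the substituted carbon to the less nucleophilic terminal nitrogen.

Now we turn to the calculation. Both geometries and energies were taken from OrbMol v2 (a neural network potential). The potential was fitted to ωB97M-V with def2-TZVPD. Geometries and energies both carry a correction from a small network taught on like steps at the potential's target DFT level. For everything below, gas-phase electronic energy is meant, counted from the complex of both partners. For the whole step we write down an energy change of -70.0 kcal/mol from one end of the path to the other. The step itself has an activation barrier of 25.2 kcal/mol. The blind guess of 23.0 kcal/mol for the barrier turned out 2.2 kcal/mol too low. The barrier starts from one arrangement and conformer of the partners, and a lower one may exist.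

Let us look at the saddle point. Bond orders (Wiberg) and charges stem from GFN2-xTB. The forming bonds show C2-N3 with a bond order of 0.29 at the saddle point and C1-N5 with a bond order of 0.27. In the alkyne and the azide we write C2-C1 with a bond order of 2.57 and N4-N5 with a bond order of 2.13.

Now the distances. As yardsticks for the new bonds we have C2-N3 of length 1.35 Å at the path's end and a C1-N5 distance of 1.36 Å at the product end. The saddle point itself has C2-N3 at 2.10 Å at the transition state. The guess of 2.05 Å for C2-N3 turned out 0.05 Å too short. Side by side on the board, C1-N5 at the transition state, 2.14 Å, is longer than C2-N3, 2.10 Å. On that second distance, the blind guess of 2.25 Å for C1-N5 in the transition state lay 0.11 Å too long.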